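A: Start from the drawings. The amino member is `[H]/N=[C:6](/N)[CH2:1][N:7]=[CH2:3]`, the methyl member `[H]/N=[C:6](/C)[CH2:1][N:7]=[CH2:3]`. In both, C6 carries an imino nitrogen and is joined to the methylene C1, which is joined to N7 of a terminal imine with C3 at its end.

B: And the one change?

A: The remaining group on C6, amino or methyl. C6 is itself a reacting atom. C6-C1 breaks and C6-N7 forms, as in `[H]/N=[C:6](/N)[CH2:1][N:7]=[CH2:3]>>[H]/N=[C:6](/N)[N+:7]([CH2-:3])=[CH2:1]`, and the reacting atoms form a ring of three atoms at the transition state. The product is drawn with a positive N7 and a negative C3.

B: What would one say without numbers?

A: The forecaster pictured the migrating carbon as short of electrons while it bridges. It reasoned that the amino lone pair would feed that carbon and spread the deficit. The methyl group was expected to give only weak help. The forecaster argued that the amino group should also stabilise the charge-separated product, and that this should carry over to the barrier. The forecaster expected the amino member to have the lower barrier, and it thought the gap would be moderate.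

B: The convention for energies, please.

A: Here, unless something else is named, an energy here is an electronic energy at ωB97M-V/def2-TZVP on geometries from B3LYP-D3(BJ)/def2-SVP in the gas phase, and a barrier is counted from the minimum at the reactant end of the path. On the ranking of the two, the blind forecast that the amino member would have the lower barrier does not hold: the barrier in electronic energy above the minimum at the reactant end of the path at ωB97M-V/def2-TZVP//B3LYP-D3(BJ)/def2-SVP in the gas phase for the methyl member, 68.5 kcal/mol, is lower than that for the amino member, 78.3 kcal/mol.

B: And the size of the gap?

A: The blind forecast of 3.0 kcal/mol for the gap by which the amino member would lie below the other, both barriers taken in electronic energy above the minimum at the reactant end of the path at ωB97M-V/def2-TZVP//B3LYP-D3(BJ)/def2-SVP in the gas phase, came out 12.8 kcal/mol too large. From one member to the other, the barrier in electronic energy above the minimum at the reactant end of the path at ωB97M-V/def2-TZVP//B3LYP-D3(BJ)/def2-SVP in the gas phase of the amino member lies 9.8 kcal/mol above that of the methyl member.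

B: Then look at the saddle points. What about the new bond to the substituted carbon?

A: In the optimised structures, C6-N7 at the transition state of the amino member, 1.81 Å, is longer than that bond at the transition state of the methyl member, 1.69 Å.

B: How far have the bonds changed?

A: A note beforehand: bond orders are Wiberg bond orders in the IAO basis, at B3LYP-D3(BJ)/def2-SVP. By that count, the mean share of their change in bond order that the two forming and breaking bonds have made at the transition state of the methyl member, 59%, and that at the transition state of the amino member, 57%, are about the same, and the transition state is central in both members.

B: How evenly do they change?

A: The synchronicity at the transition state of the amino member, 0.86, is smaller than that at the transition state of the methyl member, 0.96. For the methyl case, at the transition state of the methyl member, C6-N7 and C6-C1 are about equally far along.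

B: Where does each step end?

A: At the product minima, the reaction energy in electronic energy between the minima at the two ends of the path at ωB97M-V/def2-TZVP//B3LYP-D3(BJ)/def2-SVP in the gas phase for the methyl member, 36.9 kcal/mol, is lower than that for the amino member, 39.7 kcal/mol. At this level, and counted from each reactant, the guess that the amino group would stabilise the product does not hold.

B: That leaves the breaking bond. How long is it in each?

A: The computed geometries say that C6-C1 at the transition state of the methyl member, 1.95 Å, is shorter than that bond at the transition state of the amino member, 2.08 Å.

B: Does that distance go along with the barrier here?

A: In this pair the lower barrier in electronic energy above the minimum at the reactant end of the path at ωB97M-V/def2-TZVP//B3LYP-D3(BJ)/def2-SVP in the gas phase goes with the shorter C6-C1 distance at the transition state.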